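The forecaster could see the drawn structures and which bonds change; it could not see a single energy, length or bond order. What exactly lay in view? The step is `CC(C)(C)[C:9]#[N+:8][N-:5]C.FC(F)[C:4]#[CH:7]>>CC(C)(C)[c:9]1[n:8][n:5](C)[cH:7][c:4]1C(F)F`. The step drawn here, read from left to right, is a 1,3-dipolar cycloaddition of a nitrile imine to an alkyne. Partner A is `C[N-:5][N+:8]#[C:9]C(C)(C)C`, which bears N5, N8 and C9, and partner B is `[CH:7]#[C:4]C(F)F`, which bears C4 and C7. In partner A, N8 stands between C9 and N5. C9 bears the tert-butyl group, N5 bears the methyl group, and the drawing joins C9 to N8 by a triple bond and N8 to N5 by a single bond. In partner B, C4 and C7 share a triple bond. C4 bears the difluoromethyl group and C7 bears a hydrogen. The product is a five-membered ring of C9, N8, N5, C7 and C4. Two bonds form to close it: C9-C4 and N5-C7.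

What has to be known beyond the drawing? Three things: how long the two forming bonds are at the transition state, how far the step has come there, and how high the barrier is.

The forecaster reasoned that closing this ring would make the step strongly downhill. It concluded that the transition state should be early, with both forming bonds still long. The forecaster argued that C9 would prefer C7 and that the path as drawn would bring the tert-butyl group close to the difluoromethyl group. It expected C9-C4 to be the longer of the two forming bonds, and it expected N5-C7 to tighten somewhat more. The forecaster judged that a bimolecular step would pay a large entropic price on top of its electronic barrier. It expected the mismatched polarity and the contact between those two groups to push the barrier up further.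

Each of these claims can now be tested, once the terms are fixed: unless something else is named, an energy here is a free energy (low modes after Grimme, 1 M) at ωB97M-V/def2-TZVP on geometries from B3LYP-D3(BJ)/def2-SVP in the gas phase and a barrier is counted from the separated molecules. Likewise, by bond order is meant the Wiberg bond order in the IAO basis, by charge the IAO charge, at B3LYP-D3(BJ)/def2-SVP.

Is there an intermediate to reckon with? The path runs in one stage. That leaves one saddle point to examine.

How long is the contact at the carbon end? The optimised structure has C9-C4 measuring 2.49 Å at the transition state. The forecast of 2.30 Å for C9-C4 proved 0.19 Å too short. And the contact at the nitrogen end? The same structure has N5-C7 measuring 2.29 Å. The forecast of 2.25 Å for N5-C7 proved 0.04 Å too short, which counts as a hit. For scale, the finished ring has C9-C4 measuring 1.43 Å at the product end of the path and N5-C7 measuring 1.35 Å.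

A distance alone leaves open how much bond exists. What stands behind these two? The bond order of C9-C4 at the transition state, 0.18, and that of N5-C7, 0.22, are about the same. The bonds within the partners also have to be inspected, and the calculation assigns them an N8-N5 bond order of 1.46 at the transition state, a C9-N8 bond order of 2.12 and a C4-C7 bond order of 2.63.

How far has each forming bond come on its way to the product? C9-C4 has made 14% of its change in bond order, and N5-C7 has made 16% of its change in bond order. On average the two forming bonds stand at 15% of their change in bond order. Are the two bonds matched? N5-C7 and C9-C4 are about equally far along at the transition state, with a synchronicity of 0.91 at the transition state. Concerning the place of this saddle point on the path, the blind forecast that the transition state would be early holds: this is an early transition state.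

Has charge passed between the partners by this point? Partner A has given up 0.12 e of charge at the transition state, and partner B has taken up 0.12 e of charge at the transition state. The frontier orbitals give the direction to compare with this: the gap from the HOMO of partner B to the LUMO of partner A at B3LYP-D3(BJ)/def2-SVP, 8.1 eV, is larger than the gap from the HOMO of partner A to the LUMO of partner B at B3LYP-D3(BJ)/def2-SVP, 5.6 eV.

Only the energies remain. For the step as a whole, the calculation assigns a -99.4 kcal/mol reaction energy at ωB97M-V/def2-TZVP//B3LYP-D3(BJ)/def2-SVP in the gas phase, in free energy (low modes after Grimme, 1 M), between the separate, relaxed molecules of the two sides. How high is the pass on the way there, and how much does that answer depend on the method? On the geometries optimised at B3LYP-D3(BJ)/def2-SVP, the saddle point's and those of the minima on both sides, the barrier in free energy (low modes after Grimme, 1 M) above the separated molecules in the gas phase comes to 10.9 kcal/mol at B3LYP-D3(BJ)/def2-SVP, 9.7 kcal/mol at B3LYP-D3(BJ)/6-31G(d), 12.4 kcal/mol at M06-2X/6-31G(d), 13.7 kcal/mol at ωB97X-D/def2-SVP and 15.3 kcal/mol at ωB97M-V/def2-TZVP. The blind forecast of 25.0 kcal/mol for the barrier in free energy (low modes after Grimme, 1 M) above the separated molecules at ωB97M-V/def2-TZVP//B3LYP-D3(BJ)/def2-SVP in the gas phase proved 9.7 kcal/mol too high.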